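`COC(=O)[C:1]1=[CH:5][C@@H:9]2[C@H](C(F)(F)F)[C@H](C)[C@H:6]1[O:2][C:4]2=O`

Notes to self, reading the drawing only. The ester group sits on C1, which is double-bonded to C5 and single-bonded to C6. C6 carries O2 and stands next to the ring carbon with the methyl group. C9 carries the carbonyl carbon C4 and stands next to the ring carbon with the trifluoromethyl group, and those two substituted carbons are joined to each other. C5 links C9 to C1. The reaction as drawn:

`COC(=O)[C:1]1=[CH:5][C@@H:9]2[C@H](C(F)(F)F)[C@H](C)[C@H:6]1[O:2][C:4]2=O>>COC(=O)[C:1]1=[CH:6][C@@H](C)[C@@H](C(F)(F)F)[CH:9]=[CH:5]1.O=[C:4]=[O:2]`

The reactant is a single molecule built on a six-membered carbon ring. O2 and C4 link C6 to C9 across that ring, forming an ester link with the carbonyl oxygen on C4. Two bonds break in this one step: C9-C4 and C6-O2. C4 leaves with O2 and its carbonyl oxygen as carbon dioxide, and O2-C4 rises to a double bond. The carbon ring is now a diene: C9-C5 and C1-C6 each rise to a double bond, while C5-C1, between them, drops to a single bond. C9 and C6 each now bear a ring double bond in place of the bond they lost.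

The numbers of 30 reactions of our own computing, each, as drawn, a retro-Diels-Alder loss of carbon dioxide from the bicyclic adduct of a 2-pyrone and an alkene, stand together on a card (a summary in numbers, counted over reactions of one class) of this reaction's class; these reactions all start from the adduct of 2-pyrone, methyl 2-pyrone-3-carboxylate or methyl 2-pyrone-5-carboxylate, and an alkene that bears two or three groups on its double bond. The level is ωB97M-V/def2-TZVP//B3LYP-D3(BJ)/def2-SVP in the gas phase, the energies are electronic, and a barrier counts from the minimum at the reactant end of the path. On the card the middle eight tenths of the barriers run from 37.2 kcal/mol to 40.1 kcal/mol, around a median of 38.5 kcal/mol. On its own members, one left out at a time, the card's estimate errs by 1.2 kcal/mol on the mean and stays within two kcal/mol for 93% of them. The estimate for this reaction is 38.4 kcal/mol: the median of the members beside it. 39.5 kcal/mol is the barrier from this reaction's own calculation. That lies inside the span of the card's middle eight tenths. Estimate and calculation lie 1.1 kcal/mol apart, the estimate too low; on the mean the card errs by 1.2 kcal/mol, so this miss is about as large. At the saddle point, for C9-C4 eight of ten of the card's reactions have 1.77 Å to 1.85 Å, the card estimates 1.81 Å, and the calculation gives 1.83 Å; for C6-O2 eight of ten of the card's reactions have 2.11 Å to 2.23 Å, the card estimates 2.17 Å, and the calculation gives 2.17 Å.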